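Exam question: follow the step `C[N-:2][N+:5]#[C:7]C(F)(F)F.c1coc([CH:6]=[O:4])n1>>C[N:2]1[N:5]=[C:7](C(F)(F)F)[O:4][C@@H:6]1c1ncco1` from the reactant end to the product end, and state where its transition state lies and how high its barrier is.

Answer. Start with the partner `C[N-:2][N+:5]#[C:7]C(F)(F)F`. A methyl group sits on N2, which bears the formal negative charge. N2 is joined to N5, which bears the formal positive charge, and N5 is triple-bonded to C7. C7 carries the trifluoromethyl group. Now the partner `c1coc([CH:6]=[O:4])n1`. Its carbonyl group consists of C6 and O4, and C6 carries one hydrogen. C6 is also joined to a carbon of a five-membered ring, and that ring carbon stands between the ring oxygen and the ring nitrogen.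

The other side of the arrow is `C[N:2]1[N:5]=[C:7](C(F)(F)F)[O:4][C@@H:6]1c1ncco1`, which has no formal charges. Comparing the two sides, two bonds form: C7-O4 and N2-C6. O4-C6 drops to a single bond. C7-N5 is drawn triple on the left and double on the right, and N2-N5 is drawn single on both sides. The drawn product holds a new five-membered ring, and C6 now carries N2, O4, its hydrogen and the ring that it had from the start.

The step drawn here, read from left to right, is a 1,3-dipolar cycloaddition of a nitrile imine to a carbonyl group.

The path runs in one stage. For the numbers along this path, unless something else is named, an energy here is an electronic energy at B3LYP-D3(BJ)/def2-SVP in the gas phase, and a barrier is counted from the complex of the two partners. In the same way, by bond order is meant the Wiberg bond order in the IAO basis, by charge the IAO charge.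

Where does the transition state lie? The transition state lies at 47% of the stretch of the path in which the bonds change. The atoms to look at there are C7 and O4, along with N2 and C6. 47% into the stretch of the path in which the bonds change, the electronic energy at B3LYP-D3(BJ)/def2-SVP in the gas phase stands at 10.0 kcal/mol above the complex of the two partners; C7-O4 is 2.07 Å long (bond order 0.26), N2-C6 is 2.20 Å long (0.27).

How high is the barrier? The calculation gives a 10.0 kcal/mol barrier in electronic energy above the complex of the two partners at B3LYP-D3(BJ)/def2-SVP in the gas phase. Beside it stands a 10.7 kcal/mol barrier in electronic energy above the complex of the two partners at ωB97M-V/def2-TZVP//B3LYP-D3(BJ)/def2-SVP in the gas phase.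

How far have the bond changes come at the transition state? Judged by how far the bond changes have come at the transition state, 27% on average (under 40% early, over 60% late), the transition state is early; the per cent of the stretch says where it lies on the way, which is another measure.

Next, return to C7 and O4, and to N2 and C6, on the product side of the transition state. 98% into the stretch of the path in which the bonds change, the electronic energy at B3LYP-D3(BJ)/def2-SVP in the gas phase stands at 30.2 kcal/mol below the complex of the two partners; C7-O4 is 1.42 Å long (bond order 0.97), N2-C6 is 1.59 Å long (0.89). At 98% of that stretch the path is not yet at its end: the energy there lies 12.7 kcal/mol above the minimum at the product end of the path. The step has a reaction energy of -42.9 kcal/mol in electronic energy between the minima at the two ends of the path at B3LYP-D3(BJ)/def2-SVP in the gas phase. This step's reaction energy is better taken from ωB97M-V/def2-TZVP, which on the same geometries gives -53.0 kcal/mol.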